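`C[C@H:8]1[CH:4]=[C:1](c2ccccc2F)[CH2:2][S:7]1(=O)=O`

A methyl group and one hydrogen sit on C8, the ring carbon bonded to S7 on one side and to the alkene carbon C4 on the other. C1, the second alkene carbon, carries a phenyl ring with a fluorine atom at an ortho position, and C4 carries a single hydrogen. C2 is a methylene group between C1 and S7. S7 bears two oxo oxygens in addition to its bonds to C8 and C2. The reactant, `C[C@H:8]1[CH:4]=[C:1](c2ccccc2F)[CH2:2][S:7]1(=O)=O`, is a neutral five-membered ring of four carbons and one sulfur, with one ring double bond and a sulfonyl group. C8 is its one stereogenic ring carbon. The reaction as drawn is `C[C@H:8]1[CH:4]=[C:1](c2ccccc2F)[CH2:2][S:7]1(=O)=O>>C/[CH:8]=[CH:4]/[C:1](c1ccccc1F)=[CH2:2].O=[S:7]=O`. Two bonds break, C8-S7 and C2-S7, and S7 leaves the ring with its two oxygens as sulfur dioxide, `O=S=O`. C8-C4 rises to a double bond, C1-C2 rises to a double bond, and C4-C1 drops to a single bond. The ring is gone, and the four carbons C8, C4, C1 and C2 remain as an open chain, the diene `[CH2:2]=[C:1](/[CH:4]=[CH:8]/C)c1ccccc1F`. In this diene the methyl group stands on C8, at one end of the chain, and C8 keeps its hydrogen. C4 keeps its hydrogen as well. The fluorinated aryl group stays on C1, an internal carbon of the diene, and C2 is a methylene end with its two hydrogens. The double bond between C8 and C4 is drawn trans, with the methyl group and C1 on opposite sides. C8 is no longer a stereogenic centre; the stereochemistry of the product lies in this double bond. The fluorine remains on the aryl ring, and no bond of that ring stands among those that change.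

36 reactions that we have computed ourselves make up a card of this reaction's class: each, as drawn, a cheletropic loss of sulfur dioxide from a 3-sulfolene to a diene, each with a path that joins its two ends; all of them are computed here along the path that forms the new stereogenic double bond in the (E) form, start from a 3-sulfolene with groups at position 2 or 5 and at position 3 or 4, and vary in the group on a double-bond carbon of 3-sulfolene, with a fixed methyl group on the saturated ring carbon on the far side of the double bond; the card was counted without this reaction, of which the same holds. At ωB97M-V/def2-TZVP//B3LYP-D3(BJ)/def2-SVP in the gas phase, all energies are electronic; a barrier counts from the minimum at the reactant end of the path. On the card the middle eight tenths of the barriers run from 31.3 kcal/mol to 33.3 kcal/mol, around a median of 32.4 kcal/mol: that median is the estimate for this reaction. How far such an estimate carries, the members show: left out in turn and given the median of the others, they are missed by 0.7 kcal/mol on the mean; for 97% of them the estimate lies within two kcal/mol. This reaction's calculated barrier is 32.6 kcal/mol. That lies inside the span of the card's middle eight tenths. The estimate is 0.2 kcal/mol too low; this miss is smaller than the card's mean error, 0.7 kcal/mol. At the saddle point, for C8-S7 the card's middle eight tenths run from 2.42 Å to 2.48 Å; the median of all, 2.46 Å, is the estimate; the calculated length, 2.46 Å, lies 0.00 Å from it; for C2-S7 the card's middle eight tenths run from 2.10 Å to 2.20 Å; the median of all, 2.14 Å, is the estimate; the calculated length, 2.14 Å, lies 0.00 Å from it. By how far its bonds have changed, this is a central transition state.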